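The question is how high the barrier of the step `c1ccccc1NC(=O)Nc1cccc(c1)/[CH:8]=[CH:3]/C(C[C@H]1[C@H](O)[C@@H](O)[C@H](O)CO1)=O.[cH:9]1o[cH:5][cH:4][cH:1]1>>c1ccc(cc1[C@@H:8]1[C@H:9]2O[C@@H:5]([C@H:3]1C(=O)C[C@@H]1OC[C@H]([C@H](O)[C@H]1O)O)[CH:4]=[CH:1]2)NC(=O)Nc1ccccc1` stands and what its transition state looks like. In the substrate, C8 and C3 are the two carbons of a trans double bond; C8 carries the aryl ring with the urea group, and C3 carries the ketone carbonyl. In the furan, C9 and C5 are the ring carbons bonded to oxygen, and C1 and C4 are the two carbons between them. In the product, C8-C9 and C3-C5 are new bonds, C3-C8 becomes a single bond, and C1-C4 becomes a double bond, while the ring oxygen bridges C9 and C5.

The drawing shows a Diels-Alder reaction.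

The forecaster was given the drawings, the bonds that change, the method and what was asked, but no number. The forecaster reasoned that the furan would have to give up its aromatic stabilisation and that the enone would lose its conjugation with the aryl ring and the carbonyl group. It thought the ketone should help by lowering the acceptor orbital of the alkene, but it judged that the aryl group on C8 would offset much of this. The forecaster judged that this alkene should be clearly less reactive than a simple vinyl ketone. The forecaster expected dispersion attraction between the two molecules to lower the electronic barrier somewhat.

The forecaster reasoned that the carbonyl group would draw electron density from C8 and make it the electrophilic end. It expected the nucleophilic alpha position C9 to bond to C8 first. The forecaster thought negative charge would build up at C3 next to the carbonyl group, so C3-C5 would be the less advanced bond. It thought the aryl group on C8 would temper this a little. The forecaster expected the polarisation by the ketone to outweigh that and leave a moderate difference between the two lengths.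

The structures and energies were computed with a neural network potential, OrbMol v2. The potential approximates ωB97M-V with def2-TZVPD. A small network taught on related steps at the potential's target DFT level corrected both geometries and energies. For the energies, values are gas-phase electronic energy, measured from the isolated molecules. The step comes with an energy change of -9.1 kcal/mol between the separated, relaxed molecules of the two sides. The saddle point carries a 15.6 kcal/mol barrier. The blind forecast of 19.0 kcal/mol for the barrier lies 3.4 kcal/mol over the calculated value. The barrier comes from a single starting conformer.

Next comes the structure of the saddle point. Here, charges and Wiberg bond orders stem from GFN2-xTB. The furan has given up electron density at the saddle point, and the substrate has taken up electron density at the saddle point. The new bonds show a bond order of 0.45 for C8-C9 at the saddle point and a bond order of 0.22 for C3-C5. The bond between the alkene carbons shows a bond order of 1.36 for C3-C8. The furan ring has a bond order of 1.26 for C9-C1, a bond order of 1.54 for C1-C4 and a bond order of 1.35 for C4-C5.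

The computed geometry sets C8-C9 at 1.95 Å in the transition structure beside a C8-C9 separation of 1.57 Å in the path's last minimum. The blind guess of 2.08 Å for C8-C9 at the saddle point is 0.13 Å longer than the calculated value. The other new bond appears as C3-C5 at 2.38 Å at the transition state, beside C3-C5 at 1.59 Å at the product end of the path. The blind guess of 2.38 Å for C3-C5 at the saddle point is exactly the calculated value. The carbonyl group on the alkene lies away from the diene (exo), and the other approach is not told here.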